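For the step `COC(=O)C[N+:3](=[CH2:4])[O-:8].CC(=O)N[CH:2]=[CH2:1]>>COC(=O)C[N:3]1[CH2:4][C@H:2](NC(C)=O)[CH2:1][O:8]1`, which bonds change, how far has each come at the transition state, and how high is the barrier?

On the drawing, N3 carries a formal positive charge, a double bond to the methylene end C4, a single bond to O8 with its formal negative charge, and a methylene arm that ends in the methyl ester group. On the other molecule, C2 bears the acetamido group through its nitrogen and is double-bonded to C1, a bare methylene end. Partner A is `[CH2:4]=[N+:3]([O-:8])CC(=O)OC`, which bears N3, C4 and O8, and partner B is `[CH2:1]=[CH:2]NC(C)=O`, which bears C1 and C2.

The step drawn here, read from left to right, is a 1,3-dipolar cycloaddition of a nitrone to an alkene.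

C4-C2 and O8-C1 form, so a ring closes that holds five atoms: N3, C4, C2, C1 and O8. C4-N3 drops to a single bond, and C2-C1 drops to a single bond.

The forecaster reasoned that C4 would be an electrophilic end. It expected the acetamido nitrogen to push electron density into the double bond. It thought that C4 and C2 would be the more strongly polarized pair (probably a mistake, since the acetamido group makes C1, not C2, the nucleophilic alkene carbon), so by its reasoning the carbon-carbon bond should be further along at the transition state than the carbon-oxygen bond. The carbon-oxygen bond was thought to form later and to stay longer at the saddle point. The forecaster reasoned that the acetamido donor should narrow the orbital gap. It expected the orbital match to be imperfect, and it thought the complex would have to be disrupted.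

The saddle point, with a single imaginary frequency of 462i cm-1, has lengths of 2.08 Å for C4-C2 and 2.12 Å for O8-C1 at the transition state. The forecast of 2.15 Å for C4-C2 turned out 0.07 Å too long, which counts as a hit. The forecast of 2.35 Å for O8-C1 turned out 0.23 Å too long.

How far has each forming bond come? The bond orders are of Wiberg's kind, in the IAO basis and the charges are IAO charges, at B3LYP-D3(BJ)/def2-SVP. The calculation finds C4-C2 with a bond order of 0.44 at the transition state and O8-C1 with a bond order of 0.38. C4-C2 stands at 46% of its change in bond order, and O8-C1 stands at 40% of its change in bond order. As for the two forming bonds side by side, the blind forecast that C4-C2 would be further along than O8-C1 at the transition state has the numbers leaning in its favor: they put C4-C2 ahead, though not by enough on every measure for a firm call. The bonds of the drawn partners show C4-N3 with a bond order of 1.31 at the transition state, C2-C1 with a bond order of 1.45 and N3-O8 with a bond order of 1.20. On average the two forming bonds stand at 43% of their change in bond order, and the transition state is central. Along the path the bonds change in one stage.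

How high is the climb? What follows is electronic energy at ωB97M-V/def2-TZVP on geometries from B3LYP-D3(BJ)/def2-SVP in the gas phase, with each barrier counted from the complex of the two partners, wherever nothing else is named. The step needs a 20.7 kcal/mol barrier at ωB97M-V/def2-TZVP//B3LYP-D3(BJ)/def2-SVP in the gas phase, in electronic energy, above the complex of the two partners. The blind forecast of 15.0 kcal/mol for the barrier in electronic energy above the complex of the two partners at ωB97M-V/def2-TZVP//B3LYP-D3(BJ)/def2-SVP in the gas phase turned out 5.7 kcal/mol too low.

What does it cost to bend each partner into shape, and what comes back? The 17.8 kcal/mol of electronic energy to distort partner A, the 10.8 kcal/mol of electronic energy to distort partner B and the electronic interaction energy of -24.1 kcal/mol between them add up to the barrier of 4.5 kcal/mol in electronic energy above the separated molecules at B3LYP-D3(BJ)/def2-SVP in the gas phase.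

Which pair of frontier orbitals stands closer? The gap from the HOMO of partner B to the LUMO of partner A at B3LYP-D3(BJ)/def2-SVP, 5.4 eV, is smaller than the gap from the HOMO of partner A to the LUMO of partner B at B3LYP-D3(BJ)/def2-SVP, 6.0 eV.

Where does the step end? The path closes with a reaction energy of -23.6 kcal/mol at ωB97M-V/def2-TZVP//B3LYP-D3(BJ)/def2-SVP in the gas phase, in electronic energy, between the minima at the two ends of the path.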